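Start with molecule A, `c1cc2c(cc1)c(-c1[n:3][n:5](-[c:4]3[cH:7]ccc[c:8]3C)[c:1]([N:6]3C(=O)COC43C=CC(C=C4)=O)n1)ccc2`, at its cyclohexadienone end. The ketone ring shares a spiro carbon with an oxazolidinone ring, and the nitrogen of that ring, N6, sits on a triazole. The triazole also holds a naphthalene further round, and its N5 reaches across to C4 of a benzene ring carrying a methyl group. That bond, N5-C4, is where this molecule moves.

Now molecule B, `N(Cc1ccccc1)(C)c1nc([c:12]([c:16]([n:10]1)-[n:14]1[cH:13]cn[c:15]1[CH3:9])[N+:11](=O)[O-])CC`, from its benzyl end. The benzyl group sits on a nitrogen that also holds a methyl group, and that nitrogen joins a pyrimidine with an ethyl group on the far side. C16 of the pyrimidine holds an imidazole through N14, and that bond is the moving part here.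

Both axes join a ring nitrogen of a five-membered ring to a ring carbon of a six-membered ring. They part in the rings themselves: A puts a triazole on a benzene, and B puts an imidazole on a pyrimidine. In each the step is a biaryl-type turn through the plane. Take the flanking atoms first and the energies after them. The neural network potential OrbMol v2 produced structures and energies.

Begin with the first drawing again. Next to the axis of molecule A, C1 bears a nitrogen substituent, N3 is bare, C8 bears a methyl group and C7 bears a hydrogen. In the flat form of molecule A C1 lines up with C7, and N3 with C8. Where C1 of molecule A passes C7, the nearest approach is N6···H7 at 2.21 Å. Watch the spiro arm as well: a turn about C1-N6 of molecule A comes with the motion. At the saddle point the angle between the two ring planes of molecule A comes to 1°; it is about 60° in the form it leaves and about 65° in the form it reaches. The scale is gas-phase electronic energy, from the first minimum. The path crosses a saddle point 10.3 kcal/mol above the start for molecule A. One starting conformer of each molecule was followed. The end of molecule A lies 1.0 kcal/mol above the start.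

Turn to the second drawing. Around N14-C16 of molecule B, C13 bears a hydrogen, C15 bears a methyl group, N10 is bare and C12 bears a nitro group. Going through the plane brings C15 of molecule B past N10 and C13 past C12. At the transition state, where C15 of molecule B meets N10, H9···N10 is down to 2.59 Å. The nitro group joins in: a turn about C12-N11 of molecule B comes with the motion. The twist about N14-C16 of molecule B moves from about 40° through 1° at the transition state to about 40°. This turn goes over a saddle point 3.9 kcal/mol above the start for molecule B. Each molecule has one computed transition state here, and others may exist. The end of molecule B lies at 0.3 kcal/mol against the start, which counts as level. The potential imitates ωB97M-V/def2-TZVPD. Now set the pair side by side. From molecule B to molecule A the barrier goes up by 6.4 kcal/mol. Keep that figure beside the drawings, with the spiro system on A and the benzyl group on B. These molecules differ in more than the groups beside the axis.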